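The forecaster thought first of two small rings that trade bonds with each other. Before that reasoning is retold, the names have to be fixed: partner A is `O=[C:2]1C[NH:5]1`, which bears C2 and N5, and partner B is `O=[c:8]1[nH][c:3]1=O`, which bears C3 and C8. As drawn, each molecule is a ring of three atoms. N5-C2 breaks in the one ring and C8-C3 breaks in the other. C8-C2 forms and N5-C3 forms, and a ring of six atoms is the product.

What would somebody say who sees this and nothing else? The forecaster reasoned that an exchange among four centres should be difficult as a rule. It argued that the two breaking bonds belong to small rings and should give way readily. The forecaster judged the two carbons that receive a new bond to be electrophilic carbonyl carbons, and it thought of N5 as a nucleophile. It reasoned that the lone pairs of the heteroatoms could carry the electrons round the four centres. The forecaster concluded that the barrier should be neither prohibitive nor trivial, since it expected two strong bonds to be weakened at once. It also thought that the attack of C8 on C2 would get no strong help from the carbonyl groups next to it.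

On geometry, the forecaster expected N5 to move toward C3 more readily than C8 toward C2. It inferred that the new carbon-carbon bond should still be long at the saddle point. It pictured the old carbon-carbon bond of the three-membered ring as clearly stretched there. As to the place of the saddle point, the forecaster reasoned that the opening of two small rings would release much energy, which it thought would argue for an early structure. It argued against this that breaking two bonds at once and bringing four atoms into place should hold the structure in the middle, and its guess was central.

Now the calculation. What must be known before anything else is whether there is one saddle point or several: the path runs in one stage, and the structure at the top has a single imaginary frequency of 515i cm-1.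

How long is the new carbon-carbon contact there? The optimised structure has C8-C2 at 2.58 Å at the transition state. The forecast of 2.15 Å for C8-C2 is 0.43 Å shorter than the calculated value.

And the carbon-carbon bond that opens? It begins as C8-C3 at 1.48 Å at the reactant end of the path, and the saddle point shows C8-C3 at 1.66 Å at the transition state. For this length, the forecast of 1.95 Å for C8-C3 is 0.29 Å longer than the calculated value.

What of the two bonds at nitrogen? Here N5-C3 at the transition state, 1.55 Å, and N5-C2, 1.55 Å, are about the same.

Lengths alone do not tell how far a bond has changed, and a second measure is needed; by bond order is meant the Wiberg bond order in the IAO basis, by charge the IAO charge, at B3LYP-D3(BJ)/def2-SVP. By that measure N5-C3 stands at 63% of its change in bond order at the transition state, while C8-C2 stands at 10% of its change in bond order. For the two breaking bonds, N5-C2 stands at 36% of its change in bond order and C8-C3 stands at 31% of its change in bond order. One figure for the whole set is also at hand: on average the four forming and breaking bonds stand at 35% of their change in bond order. That leads to the question of where the saddle point lies between the two ends: the blind forecast that the transition state would be central does not hold: the transition state is early.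

Has charge passed between the two molecules at this point? In the computed structure partner A has given up 0.41 e of charge at the transition state.

What remains is the height of the climb, and for that a convention has to be stated: the level is ωB97M-V/def2-TZVP//B3LYP-D3(BJ)/def2-SVP in the gas phase and the energies are given in electronic energy, unless something else is named; a barrier is counted from the complex of the two partners. What does it cost to bend each molecule into shape? On this, the electronic distortion energy of partner A at B3LYP-D3(BJ)/def2-SVP in the gas phase, 14.2 kcal/mol, is smaller than that of partner B, 29.9 kcal/mol. Set against that cost is an electronic interaction energy of -14.8 kcal/mol between the two distorted partners at the transition state at B3LYP-D3(BJ)/def2-SVP in the gas phase. Where does the path end? The two minima are linked by a reaction energy in electronic energy between the minima at the two ends of the path at ωB97M-V/def2-TZVP//B3LYP-D3(BJ)/def2-SVP in the gas phase that comes to -95.3 kcal/mol. The climb itself comes out as a 36.2 kcal/mol barrier in electronic energy above the complex of the two partners at ωB97M-V/def2-TZVP//B3LYP-D3(BJ)/def2-SVP in the gas phase. The blind forecast of 33.0 kcal/mol for the barrier in electronic energy above the complex of the two partners at ωB97M-V/def2-TZVP//B3LYP-D3(BJ)/def2-SVP in the gas phase lies 3.2 kcal/mol under the calculated value.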